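The reactant `C[Si](C)(C)C[C:9]1=[CH:1][CH2:5][C:7]1=O` is built on a four-membered ring. Its ring atoms are C9, C1, C5 and C7. C7 carries the carbonyl oxygen, and C9 carries a trimethylsilylmethyl group, whose methylene carbon joins the ring to a silicon atom with three methyl groups. C1 bears one hydrogen and C5 bears two. The double bond of the ring lies between C9 and C1, and C7 has C9 and C5 as its two ring neighbours.

What does the step do to this ring? The reaction as drawn is `C[Si](C)(C)C[C:9]1=[CH:1][CH2:5][C:7]1=O>>C[Si](C)(C)C[C:9]([CH:1]=[CH2:5])=[C:7]=O`.

As drawn, from left to right, this step is an electrocyclic ring opening of a cyclobutenone to a vinylketene.

C7-C5 breaks. C7-C9 rises to a double bond, C1-C5 rises to a double bond, and C9-C1 drops to a single bond. The oxygen stays on C7, and the trimethylsilylmethyl group stays on C9. C5 ends as a terminal methylene on C1. The three methyl groups and the silicon atom stand outside the list of changing bonds.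

What should such a change cost, and how should it run? The forecaster reasoned that the breaking of the ring bond and the shift of the double bonds would occur in a single passage over one saddle. It reasoned that the cyclic array of four electrons would leave no place for an intermediate. The forecaster reasoned that the four-membered ring would supply the push to open. It expected a carbon-carbon single bond and an enone to be traded for a ketene and an alkene, and that balance should leave the two ends close in energy. The forecaster judged that the group on C9 should lower the barrier only a little because it sat off the breaking bond and had no lone pair. The forecaster pictured the breaking bond appreciably stretched at the saddle, and it pictured the methylene on C5 partly turned. The forecaster concluded that neither end should dominate the geometry, so the transition state should lie midway.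

Now the path itself, taken from the reactant end. The level is B3LYP-D3(BJ)/def2-SVP in the gas phase and the energies are given in electronic energy, unless something else is named; a barrier is counted from the minimum at the reactant end of the path. The bond orders are of Wiberg's kind, in the IAO basis. The bond to watch is C7-C5. What does it look like low on the climb? At 4% of the stretch of the path in which the bonds change the electronic energy at B3LYP-D3(BJ)/def2-SVP in the gas phase is 7.6 kcal/mol above the minimum at the reactant end of the path, with C7-C5 at 1.68 Å (bond order 0.87).

How high is the saddle? The calculation finds a barrier in electronic energy above the minimum at the reactant end of the path at B3LYP-D3(BJ)/def2-SVP in the gas phase that comes to 27.6 kcal/mol. Beside it stands a barrier in electronic energy above the minimum at the reactant end of the path at ωB97M-V/def2-TZVP//B3LYP-D3(BJ)/def2-SVP in the gas phase that comes to 30.5 kcal/mol. On the height of the climb, the blind forecast of 27.0 kcal/mol for the barrier in electronic energy above the minimum at the reactant end of the path at B3LYP-D3(BJ)/def2-SVP in the gas phase came out 0.6 kcal/mol too low, which counts as a hit.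

Where on the path does the saddle lie? The transition state comes at 58% of the stretch of the path in which the bonds change. C7-C5 reaches half of its change at 53% of that stretch. As to its position, the blind forecast that the transition state would be central holds: judged by how far the bond changes have come, the transition state is central.

How many stages does the path pass through? The forecast that the path would run in one stage holds: the path has a single stage.

What remains of C7-C5 beyond the saddle? At 75% of the stretch of the path in which the bonds change the electronic energy at B3LYP-D3(BJ)/def2-SVP in the gas phase is 24.0 kcal/mol above the minimum at the reactant end of the path, with C7-C5 at 2.27 Å (bond order 0.24). At 75% of that stretch the path is not yet at its end: the energy there lies 21.2 kcal/mol above the minimum at the product end of the path. The step has a reaction energy of 2.8 kcal/mol in electronic energy between the minima at the two ends of the path at B3LYP-D3(BJ)/def2-SVP in the gas phase.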